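The forecaster saw the drawn step and the bonds that change, and it saw no number from the calculation. The drawing is `COC(=O)C[C:3](=O)[O:1]/[C:6](C)=[CH:4]\[C:8](C(F)(F)F)=[O:5]>>COC(=O)C[C:3](=O)[O:5]/[C:8](C(F)(F)F)=[CH:4]\[C:6](C)=[O:1]`. The step drawn here, read from left to right, is a 1,5-shift of an acyl group between the two oxygens of an enol ester of a 1,3-dicarbonyl compound.

Read as a synthetic chemist reads it, the left side has an acyl carbon, C3, sitting on O1. C3 also carries its own carbonyl oxygen and a methylene that leads on to a methyl ester. O1 stands on C6, which bears a methyl group. C6 is double-bonded to C4, C4 is joined to C8, and C8 bears a trifluoromethyl group and the carbonyl oxygen O5. On the right side C3 sits on O5, and O1 is the carbonyl oxygen of a methyl ketone. Both sides hold the same atoms, so this is one molecule rearranging, with no partner coming in. The methyl group stays on C6 and the trifluoromethyl group stays on C8. O5-C3 forms and O1-C3 breaks. In the same step C4-C6 drops to a single bond, C8-C4 rises to a double bond, C6-O1 rises to a double bond and O5-C8 drops to a single bond.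

The forecaster reasoned that the trifluoromethyl group would pull electron density from C8 and O5. It reasoned that O5 would be a weak donor and that its attack on C3 would be reluctant. The forecaster thought that the acyl group would sit badly on an enol oxygen beside the trifluoromethyl-bearing carbon. It thought that the carbonyl left over would be a simple methyl ketone. The forecaster expected the product to lie above the reactant. It concluded that the transition state should look like the product and should be late. The forecaster argued that the weak oxygen and the uphill step would both push the barrier up. It guessed a figure for that barrier, and it guessed a length for each of O5-C3 and O1-C3.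

On the calculated path the acyl carbon starts on the enol oxygen, with O1-C3 measuring 1.39 Å at the reactant end of the path. The transition state between the two ends carries a single imaginary frequency of 335i cm-1. How long are the bonds to C3 at the top of the climb? Its departing side has O1-C3 measuring 1.79 Å at the transition state. The forecast of 2.02 Å for O1-C3 is 0.23 Å longer than the calculated value. The arriving side has O5-C3 measuring 1.76 Å. The forecast of 1.85 Å for O5-C3 is 0.09 Å longer than the calculated value and counts as a hit. The new bond finishes with O5-C3 measuring 1.39 Å at the product end of the path.

How far have the bonds come at that point? Charges are IAO charges and bond orders are Wiberg bond orders in the IAO basis, at B3LYP-D3(BJ)/def2-SVP. Around C3 the calculation shows an O5-C3 bond order of 0.45 at the transition state beside an O1-C3 bond order of 0.43. Along the chain there is a C8-C4 bond order of 1.44 and a C6-O1 bond order of 1.48. The remaining two bonds of the chain have an O5-C8 bond order of 1.38 and a C4-C6 bond order of 1.26. O5-C3 has made 47% of its change in bond order, and O1-C3 has made 56% of its change in bond order. The two forming and breaking bonds have made 52% of their change in bond order on average. The blind forecast that the transition state would be late does not hold: the saddle point is central. Turning to the motion itself, of the stretching of the two forming and breaking bonds in the imaginary mode, O5-C3 makes up 48%. The carbon in transit shows a charge of 0.54 e on C3 at the reactant end of the path against a charge of 0.55 e on C3 at the transition state. The oxygen it leaves shows a charge of -0.32 e on O1 at the reactant end of the path against a charge of -0.37 e on O1 at the transition state.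

For the height of the climb, barriers are counted from the minimum at the reactant end of the path; unless something else is named they are given in free energy (harmonic, 1 M), in the gas phase, at ωB97X-D/def2-SVP//B3LYP-D3(BJ)/def2-SVP. The step as drawn comes out with a -1.1 kcal/mol reaction energy in free energy (harmonic, 1 M) between the minima at the two ends of the path at ωB97X-D/def2-SVP//B3LYP-D3(BJ)/def2-SVP in the gas phase. Keeping the structures of the saddle point and of the minima on both sides as B3LYP-D3(BJ)/def2-SVP gave them, the barrier in free energy (harmonic, 1 M) above the minimum at the reactant end of the path in the gas phase is 13.7 kcal/mol at B3LYP-D3(BJ)/def2-SVP, 14.5 kcal/mol at B3LYP-D3(BJ)/def2-TZVP, 14.0 kcal/mol at PBE0-D3(BJ)/def2-SVP, 16.7 kcal/mol at ωB97M-V/def2-TZVP and 16.6 kcal/mol at ωB97X-D/def2-SVP. The blind forecast of 29.0 kcal/mol for the barrier in free energy (harmonic, 1 M) above the minimum at the reactant end of the path at ωB97X-D/def2-SVP//B3LYP-D3(BJ)/def2-SVP in the gas phase lies 12.4 kcal/mol over the calculated value.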